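The diene `[CH2:5]=[CH:3][C:7](=[CH2:2])C` carries a methyl group on C7, between the terminal methylene C2 and the inner carbon C3, which is joined to the other terminal methylene C5. In the quinone `O=C1[CH:8]=[CH:1]C(=O)C(F)=C1` the reacting atoms C1 and C8 each sit next to a carbonyl group, and the fluorine stands on the other ring double bond. Two bonds form, C5-C1 and C2-C8, so a new six-membered ring closes onto the quinone ring in `C[C:7]1=[CH:3][CH2:5][C@H:1]2C(=O)C(F)=CC(=O)[C@H:8]2[CH2:2]1`. In the drawn structures C5-C3 drops to a single bond, C7-C2 drops to a single bond, C1-C8 drops to a single bond, and C3-C7 rises to a double bond. At the exo transition state the reacting atoms form a ring of six atoms.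

The forecaster reasoned that an unsubstituted diene and alkene would set the reference for the climb. It reasoned that the two carbonyl groups and the fluorine should cut that value, and that the methyl group would help further. The forecaster assumed that the exo shape would add a penalty. For the reaction energy, the forecaster argued that trading two pi bonds for two sigma bonds should release much energy, and that the quinone would give up only some conjugation.

As a convention, energies are given in electronic energy at ωB97M-V/def2-TZVP//B3LYP-D3(BJ)/def2-SVP in the gas phase, unless something else is named, and a barrier is counted from the separated molecules. For this saddle point the calculation finds a barrier in electronic energy above the separated molecules at ωB97M-V/def2-TZVP//B3LYP-D3(BJ)/def2-SVP in the gas phase that comes to 15.9 kcal/mol. The blind forecast of 12.0 kcal/mol for the barrier in electronic energy above the separated molecules at ωB97M-V/def2-TZVP//B3LYP-D3(BJ)/def2-SVP in the gas phase came out 3.9 kcal/mol too low. Across the whole step there is a reaction energy of -46.1 kcal/mol in electronic energy between the separate, relaxed molecules of the two sides at ωB97M-V/def2-TZVP//B3LYP-D3(BJ)/def2-SVP in the gas phase. On this quantity, the blind forecast of -36.0 kcal/mol for the reaction energy in electronic energy between the separate, relaxed molecules of the two sides at ωB97M-V/def2-TZVP//B3LYP-D3(BJ)/def2-SVP in the gas phase came out 10.1 kcal/mol too high.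

The same saddle point can be quoted in other kinds of energy. Zero-point energy is the vibrational energy that a molecule keeps even in its lowest vibrational state. With it included, the result is a barrier in electronic energy with zero-point energy above the separated molecules at ωB97M-V/def2-TZVP//B3LYP-D3(BJ)/def2-SVP in the gas phase that comes to 17.1 kcal/mol. The next kind is a barrier in enthalpy above the separated molecules at ωB97M-V/def2-TZVP//B3LYP-D3(BJ)/def2-SVP in the gas phase that comes to 16.7 kcal/mol. The step to free energy yields a barrier in free energy (harmonic, 1 atm) above the separated molecules at ωB97M-V/def2-TZVP//B3LYP-D3(BJ)/def2-SVP in the gas phase that comes to 29.4 kcal/mol. With the low modes treated differently, the computed value is a barrier in free energy (low modes after Grimme, 1 atm) above the separated molecules at ωB97M-V/def2-TZVP//B3LYP-D3(BJ)/def2-SVP in the gas phase that comes to 30.5 kcal/mol. A change of standard state leads to a barrier in free energy (low modes after Grimme, 1 M) above the separated molecules at ωB97M-V/def2-TZVP//B3LYP-D3(BJ)/def2-SVP in the gas phase that comes to 28.7 kcal/mol.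

The starting point of the count remains. The two partners can form a complex, and from there the optimised structures show a barrier in electronic energy above the complex of the two partners at ωB97M-V/def2-TZVP//B3LYP-D3(BJ)/def2-SVP in the gas phase that comes to 19.1 kcal/mol. From that same zero there is also a barrier in free energy (harmonic, 1 atm) above the complex of the two partners at ωB97M-V/def2-TZVP//B3LYP-D3(BJ)/def2-SVP in the gas phase that comes to 21.6 kcal/mol.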